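The groups first, in this reaction: `COc1ccc([C:2]2=[CH:1][C@H:3](C)[N:5]=[N:8][CH2:4]2)cc1>>COc1ccc([C:2](/[CH:1]=[CH:3]\C)=[CH2:4])cc1.[N:5]#[N:8]`. C3 carries a methyl group and one hydrogen, C4 is a methylene with two hydrogens, and the para-methoxyphenyl group stands on C2, the ring carbon next to C4. C1 sits between C2 and C3 and carries one hydrogen. The two nitrogens, N5 and N8, carry no groups at all: N5 is joined to C3, N8 is joined to C4, and a double bond links the two nitrogens. The left-hand molecule is a six-membered ring with its carbon-carbon double bond between C1 and C2.

Reading across the arrow, C3-N5 and C4-N8 break, and the two nitrogens leave as dinitrogen. C3-C1 rises to a double bond, C2-C4 rises to a double bond, N5-N8 rises to a triple bond, and C1-C2 drops to a single bond. The right-hand side holds an open-chain diene, with the para-methoxyphenyl group on C2 and the methyl group on C3, beside the dinitrogen.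

The step drawn here, read from left to right, is a retro-Diels-Alder loss of dinitrogen from a 3,6-dihydropyridazine to a diene.

For anyone planning around this ring, three questions are open. How high is the barrier? How far does that number differ from level to level? And what energy separates the two sides?

The saddle point and the minima on both sides were optimised at B3LYP-D3(BJ)/def2-SVP in gas phase, and every other level here is a single point on those structures. Barriers are counted from the reactant at its lowest located minimum; unless something else is named they are given in electronic energy, in the gas phase, at B3LYP-D3(BJ)/def2-SVP.

Start with the level that found the structures: the calculation has the step facing a barrier in electronic energy above the reactant at its lowest located minimum at B3LYP-D3(BJ)/def2-SVP in the gas phase that comes to 14.6 kcal/mol. The first single point gives a barrier in electronic energy above the reactant at its lowest located minimum at B3LYP-D3(BJ)/def2-TZVP//B3LYP-D3(BJ)/def2-SVP in the gas phase that comes to 12.9 kcal/mol. The second returns a barrier in electronic energy above the reactant at its lowest located minimum at M06-2X/6-31G(d)//B3LYP-D3(BJ)/def2-SVP in the gas phase that comes to 17.7 kcal/mol. The third brings a barrier in electronic energy above the reactant at its lowest located minimum at PBE0-D3(BJ)/def2-SVP//B3LYP-D3(BJ)/def2-SVP in the gas phase that comes to 18.8 kcal/mol. The last one returns a barrier in electronic energy above the reactant at its lowest located minimum at ωB97M-V/def2-TZVP//B3LYP-D3(BJ)/def2-SVP in the gas phase that comes to 18.5 kcal/mol.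

Now the two ends of the step, with the ring on one side and the diene and dinitrogen on the other. Starting again from the level of the structures, the step has a -27.8 kcal/mol reaction energy in electronic energy between the separate, relaxed molecules of the two sides at B3LYP-D3(BJ)/def2-SVP in the gas phase. The first single point gives a -33.8 kcal/mol reaction energy in electronic energy between the separate, relaxed molecules of the two sides at B3LYP-D3(BJ)/def2-TZVP//B3LYP-D3(BJ)/def2-SVP in the gas phase. Next stands a -27.9 kcal/mol reaction energy in electronic energy between the separate, relaxed molecules of the two sides at M06-2X/6-31G(d)//B3LYP-D3(BJ)/def2-SVP in the gas phase. Then comes a -20.1 kcal/mol reaction energy in electronic energy between the separate, relaxed molecules of the two sides at PBE0-D3(BJ)/def2-SVP//B3LYP-D3(BJ)/def2-SVP in the gas phase. The last one brings a -32.8 kcal/mol reaction energy in electronic energy between the separate, relaxed molecules of the two sides at ωB97M-V/def2-TZVP//B3LYP-D3(BJ)/def2-SVP in the gas phase.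

Back to the barrier, this time as a difference for each single point, in the same order. Set against B3LYP-D3(BJ)/def2-SVP, B3LYP-D3(BJ)/def2-TZVP//B3LYP-D3(BJ)/def2-SVP lowers the barrier, counted from the reactant at its lowest located minimum, by 1.7 kcal/mol, both in electronic energy in the gas phase. Next, set against B3LYP-D3(BJ)/def2-SVP, M06-2X/6-31G(d)//B3LYP-D3(BJ)/def2-SVP raises the barrier, counted from the reactant at its lowest located minimum, by 3.1 kcal/mol, both in electronic energy in the gas phase. Then, set against B3LYP-D3(BJ)/def2-SVP, PBE0-D3(BJ)/def2-SVP//B3LYP-D3(BJ)/def2-SVP raises the barrier, counted from the reactant at its lowest located minimum, by 4.3 kcal/mol, both in electronic energy in the gas phase. And for the last one, set against B3LYP-D3(BJ)/def2-SVP, ωB97M-V/def2-TZVP//B3LYP-D3(BJ)/def2-SVP raises the barrier, counted from the reactant at its lowest located minimum, by 3.9 kcal/mol, both in electronic energy in the gas phase.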